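The forecaster thought of a four-membered ether ring that would come apart into an alkene and a carbonyl group. What has to be known before that thought can be tested? The structures come first. The reactant is `C[C@H:2]1[O:9][C@H:8]2CC[C@H:3]21` and the product is `C/[CH:2]=[CH:3]\CC[CH:8]=[O:9]`. In the drawn reaction C8-C3 breaks and C2-O9 breaks. C2-C3 rises to a double bond, and O9-C8 rises to a double bond as well. The four reacting atoms form a ring of four at the transition state.

How would the two breaking bonds look at the saddle point? The forecaster reasoned that a cycloreversion of two sigma bonds in a four-membered ring is orbitally unfavourable, so it expected an uneven transition state with biradical character. The forecaster argued that the carbon-oxygen bond should be the weaker of the two. It reasoned that the methyl group on C2 would stabilise developing radical or cationic character, and that the oxygen lone pairs would ease a heterolytic share. The forecaster therefore expected C2-O9 to be the more stretched bond. It expected C8-C3 to be only moderately stretched, since the forecaster judged a carbon-carbon bond to be the firmer one.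

How high would the barrier be? The forecaster reasoned that opening two fused small rings and making a strong carbonyl group should release much energy, and that this release should pull the barrier below that of a simple ring of this kind. Where would the transition state stand between the two sides? The forecaster held that an energy-releasing but orbitally unfavourable step should have a central transition state.

Now the geometry. What are the two bonds like before anything changes? The calculation gives C8-C3 measuring 1.55 Å in the reactant as the data set optimised it and C2-O9 measuring 1.47 Å. And at the saddle point? There the calculation gives 1.92 Å for C8-C3 and 2.03 Å for C2-O9 at the transition state, with a single imaginary frequency of 1098i cm-1.

Lengths alone do not say how much bonding is left, and a measure has to be fixed: by bond order is meant the Wiberg bond order in the IAO basis, by charge the IAO charge, at B3LYP-D3(BJ)/def2-SVP on the data set's geometries. On the two breaking bonds the calculation finds that the bond order of C2-O9 at the transition state, 0.32, is smaller than that of C8-C3, 0.50. On each bond's share of its change: C8-C3 stands at 50% of its change in bond order at the transition state, and C2-O9 stands at 66% of its change in bond order. The two bonds that gain double-bond character show a bond order of 1.20 for C2-C3 and a bond order of 1.26 for O9-C8. For the evenness of the four changes the calculation gives a synchronicity of 0.86 at the transition state.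

What do the charges say about heterolytic character? In the reactant the calculation gives -0.44 e on O9 in the reactant as the data set optimised it and 0.11 e on C8. At the saddle point it gives -0.59 e on O9 at the transition state and 0.26 e on C8.

Then the energies, and a convention has to be stated for them: the level is B97-D3/def2-mSVP in the gas phase and the energies are given in enthalpy, unless something else is named; a barrier is counted from the reactant as the data set optimised it. The energies at B97-D3/def2-mSVP are those of the data set of Grambow, Pattanaik and Green; the set checked that the motion of the imaginary mode fits the bonds that change and reports no path followed down from the saddle point; bond orders, charges and any energy named at B3LYP-D3(BJ)/def2-SVP are ours, on the data set's geometries. For the forward climb the calculation gives a barrier of 41.7 kcal/mol in enthalpy at B97-D3/def2-mSVP in the gas phase (above the reactant as the data set optimised it). Between the two sides it gives a reaction energy of -25.9 kcal/mol in enthalpy at B97-D3/def2-mSVP in the gas phase (between the two sides as the data set optimised them). For the way back it gives a reverse barrier of 67.6 kcal/mol in enthalpy at B97-D3/def2-mSVP in the gas phase (above the product as the data set optimised it).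

What became of each guess? On the carbon-carbon distance: the blind forecast of 1.85 Å for C8-C3 at the transition state came out 0.07 Å too short, which counts as a hit. On the carbon-oxygen distance: the forecast of 2.15 Å for C2-O9 came out 0.12 Å too long, which counts as a hit. On the place of the saddle point: the blind forecast that the transition state would be central holds: this is a central transition state. On the height of the climb: the blind forecast of 38.0 kcal/mol for the barrier in enthalpy at B97-D3/def2-mSVP in the gas phase (above the reactant as the data set optimised it) came out 3.7 kcal/mol too low.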